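`C[Si](C)(C)[N:3]=[N+:1]=[N-:9].C/[CH:5]=[CH:2]/C=O>>C[Si](C)(C)[N:3]1[N:1]=[N:9][C@H:2](C=O)[C@H:5]1C`

`Clc1ccc([N:3]=[N+:1]=[N-:9])cc1.C/[CH:5]=[CH:2]/C=O>>C[C@@H:5]1[N:3](c2ccc(Cl)cc2)[N:1]=[N:9][C@H:2]1C=O`

Each of the two reactions drawn here, read from left to right, is a 1,3-dipolar cycloaddition of an azide to an alkene.

The single change between the two structures is the group on N3: the trimethylsilyl member carries a trimethylsilyl group there, the 4-chlorophenyl member a 4-chlorophenyl group. In the trimethylsilyl member the azide is trimethylsilyl azide, whose silicon atom holds three methyl groups and is bonded to N3. In the 4-chlorophenyl member the azide is 4-chlorophenyl azide, a benzene ring bonded to N3 through one ring carbon, with the chlorine atom on the ring carbon opposite. Each azide has the chain N3, N1, N9, with N1 in the middle, formally positive, and N9 at the end, formally negative. The alkene partner is crotonaldehyde in both members: a trans double bond C5-C2, with a methyl group on C5 and an aldehyde group on C2. Two bonds form in both members, N3-C5 and N9-C2. The double bond N3-N1 drops to a single bond, and the double bond C5-C2 drops to a single bond. No bond breaks as drawn. The changed group sits directly on N3, an atom that gains a bond; the chlorine atom of the 4-chlorophenyl group stands further off, on the ring. Each product is a triazoline, a ring of five atoms, N3, N1, N9, C2 and C5, with a double bond drawn between N1 and N9. It carries the methyl group on C5, the aldehyde group on C2 and the changed group on N3.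

The kind of energy and the medium stay the same throughout: electronic energy, in the gas phase; one set of geometries, from B3LYP-D3(BJ)/def2-SVP, serves both levels; a gap is called only where it is larger than 1.0 kcal/mol; the two barriers have the same kind of zero: the separated molecules.

At B3LYP-D3(BJ)/def2-SVP one finds a barrier of 12.7 kcal/mol for the trimethylsilyl member and of 12.1 kcal/mol for the 4-chlorophenyl member: the two lie 0.6 kcal/mol apart, too close to call.

The trimethylsilyl member's barrier stands at 18.4 kcal/mol and the 4-chlorophenyl member's at 16.7 kcal/mol at B3LYP-D3(BJ)/def2-TZVP: the two lie 1.7 kcal/mol apart, and the 4-chlorophenyl member has the lower barrier.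

With the change of level the trimethylsilyl member's barrier moves by +5.7 kcal/mol and the 4-chlorophenyl member's by +4.6 kcal/mol; taken as the 4-chlorophenyl member's barrier less the trimethylsilyl member's, the gap is -0.6 kcal/mol at B3LYP-D3(BJ)/def2-SVP and -1.7 kcal/mol at B3LYP-D3(BJ)/def2-TZVP, a move of 1.1 kcal/mol.

Over 490 counted pairs, made of 505 reactions of this class, a barrier's move has a median size of 4.1 kcal/mol, a gap's move one of 0.5 kcal/mol, and eight of ten gaps move by no more than 1.0 kcal/mol; 278 of the pairs have a gap that is called at B3LYP-D3(BJ)/def2-SVP: at B3LYP-D3(BJ)/def2-TZVP the order is kept in 234 of these, turned round in none and too close to call in 44; the count takes in this pair too.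

If a further pair of this class is in question, the gap at B3LYP-D3(BJ)/def2-SVP carries over to B3LYP-D3(BJ)/def2-TZVP as it is, within 1.0 kcal/mol in eight cases of ten; a single barrier is another matter: its median move, 4.1 kcal/mol, is at least twice the gap's, 0.5 kcal/mol; the 1.0 kcal/mol comes from the spread of the gaps' moves and says nothing of the error of either level.

The gap of this pair moves by 1.1 kcal/mol, which lies beyond the 1.0 kcal/mol that covers eight cases of ten; the order of the two is too close to call at B3LYP-D3(BJ)/def2-SVP and called at B3LYP-D3(BJ)/def2-TZVP, with the 4-chlorophenyl member the lower.

How often such an estimate holds was counted on some computed cases of the class; for further cases it may hold less often.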